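Notes for later, one step, drawn as `CC[N+:7](=[CH2:8])[O-:1].FC(F)(F)OC[C:2]#[CH:4]>>CC[N:7]1[CH2:8][C:2](COC(F)(F)F)=[CH:4][O:1]1`.

The forecaster thought at once that both new bonds would grow in a single transition state.

The step drawn here, read from left to right, is a 1,3-dipolar cycloaddition of a nitrone to an alkyne.

Partner A is `[CH2:8]=[N+:7]([O-:1])CC`, which bears O1, N7 and C8, and partner B is `[CH:4]#[C:2]COC(F)(F)F`, which bears C2 and C4.

Reading the drawing: N7 carries the ethyl group, O1 and C8, and C8 carries two hydrogens and nothing else. C2 carries the methylene of the side chain with the trifluoromethoxy group, and C4 carries one hydrogen. C2 and C4 start as the two ends of the triple bond, and in the product C2 is bound to C8 while C4 is bound to O1. C8-C2 and O1-C4 form, C2-C4 drops to a double bond, and C8-N7 drops to a single bond. The product ring holds five atoms: O1, N7, C8, C2 and C4.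

The forecaster judged this orientation to be the disfavoured one for a terminal alkyne. It reasoned that the side chain on C2 would pull electrons inductively through the methylene. It argued, mistakenly, that C8 would then act as the nucleophilic end of the dipole, which in a nitrone is the oxygen. On that premise, C8 should reach for C2 while O1 should trail toward C4. Both forming bonds should be long at the transition state, with C8-C2 the shorter of the two. The transition state should sit roughly midway along the path, neither reactant-like nor product-like. The forecaster expected the stiff triple bond to carry an intrinsic cost. It expected a further entropic penalty from bringing two molecules together. The forecaster concluded that these costs and the disfavoured orientation should all show in the free-energy barrier.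

Now the calculation, and geometry comes first. The finished ring has C8-C2 at 1.51 Å at the product end of the path. Back along the path stands C8-C2 at 2.25 Å at the transition state. The forecast of 2.20 Å for C8-C2 proved 0.05 Å too short, which counts as a hit.

The carbon-oxygen bond of the ring comes to O1-C4 at 1.35 Å at the product end of the path. Going back up the path gives O1-C4 at 2.05 Å at the transition state. On this distance, the forecast of 2.32 Å for O1-C4 proved 0.27 Å too long. The guess that C8-C2 would be the shorter forming bond at the transition state did not hold.

Next, the electrons: bond orders are Wiberg bond orders in the IAO basis, at B3LYP-D3(BJ)/def2-SVP. How far have the bonds come at this geometry? The forming pair shows a C8-C2 bond order of 0.31 at the transition state and an O1-C4 bond order of 0.35. Among the bonds already drawn, the structure shows a C8-N7 bond order of 1.43, a C2-C4 bond order of 2.47 and an N7-O1 bond order of 1.22. C8-C2 has made 31% of its change in bond order, and O1-C4 has made 31% of its change in bond order. At the transition state, C8-C2 and O1-C4 are about equally far along, with a synchronicity of 1.00 at the transition state. Along the path the bonds change in one stage, and along the path C8-C2 and O1-C4 change together. On average the two forming bonds stand at 31% of their change in bond order at the transition state. The blind forecast that the transition state would be central does not hold: this is an early transition state.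

Energies start here: what follows is free energy (harmonic, 1 atm) at ωB97M-V/def2-TZVP on geometries from B3LYP-D3(BJ)/def2-SVP in the gas phase, with each barrier counted from the separated molecules, wherever nothing else is named.

What about the frontier orbitals of the two partners, and how do they face each other across the gap? The calculation places the HOMO of partner A at -6.1 eV at B3LYP-D3(BJ)/def2-SVP and the LUMO of partner A at -0.7 eV at B3LYP-D3(BJ)/def2-SVP. Across from them stand the HOMO of partner B at -8.0 eV at B3LYP-D3(BJ)/def2-SVP and the LUMO of partner B at 0.0 eV at B3LYP-D3(BJ)/def2-SVP. The gap from the HOMO of partner A to the LUMO of partner B at B3LYP-D3(BJ)/def2-SVP, 6.2 eV, is smaller than the gap from the HOMO of partner B to the LUMO of partner A at B3LYP-D3(BJ)/def2-SVP, 7.3 eV.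

What does it cost to bring both partners into the shape of the saddle point, and what comes back once they touch? The electronic distortion energy of partner A at B3LYP-D3(BJ)/def2-SVP in the gas phase, 11.0 kcal/mol, and that of partner B, 11.2 kcal/mol, are about the same. The contact between them brings an electronic interaction energy of -18.6 kcal/mol between the two distorted partners at the transition state at B3LYP-D3(BJ)/def2-SVP in the gas phase. The 11.0 kcal/mol of electronic energy to distort partner A, the 11.2 kcal/mol of electronic energy to distort partner B and the electronic interaction energy of -18.6 kcal/mol between them add up to the barrier of 3.6 kcal/mol in electronic energy above the separated molecules at B3LYP-D3(BJ)/def2-SVP in the gas phase.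

Does a surrounding continuum change that electronic barrier? Going from the gas phase to a conductor-like polarizable continuum model of toluene at B3LYP-D3(BJ)/def2-SVP, in electronic energy, raises the barrier, counted from the separated molecules, by 2.5 kcal/mol, and going from the gas phase to the SMD (solvation model based on density) continuum model of toluene at B3LYP-D3(BJ)/def2-SVP, in electronic energy, raises the barrier, counted from the separated molecules, by 1.9 kcal/mol. Going from the gas phase to a conductor-like polarizable continuum model of acetonitrile at B3LYP-D3(BJ)/def2-SVP, in electronic energy, raises the barrier, counted from the separated molecules, by 4.5 kcal/mol, and going from the gas phase to the SMD (solvation model based on density) continuum model of acetonitrile at B3LYP-D3(BJ)/def2-SVP, in electronic energy, raises the barrier, counted from the separated molecules, by 3.6 kcal/mol.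

Where does the step end? The two sides of the drawing stand apart by a -36.4 kcal/mol reaction energy in free energy (harmonic, 1 atm) between the separate, relaxed molecules of the two sides at ωB97M-V/def2-TZVP//B3LYP-D3(BJ)/def2-SVP in the gas phase.

Then the number the whole forecast was aimed at: the free-energy climb from the separated molecules, tried at several levels. With the saddle point and the minima on both sides kept as optimised at B3LYP-D3(BJ)/def2-SVP, the barrier in free energy (harmonic, 1 atm) above the separated molecules in the gas phase comes to 17.5 kcal/mol at B3LYP-D3(BJ)/def2-SVP, 16.2 kcal/mol at PBE0-D3(BJ)/def2-SVP, 21.2 kcal/mol at PBE0-D3(BJ)/def2-TZVP, 23.6 kcal/mol at ωB97X-D/6-311+G(d,p) and 22.9 kcal/mol at ωB97M-V/def2-TZVP. The blind forecast of 29.0 kcal/mol for the barrier in free energy (harmonic, 1 atm) above the separated molecules at ωB97M-V/def2-TZVP//B3LYP-D3(BJ)/def2-SVP in the gas phase proved 6.1 kcal/mol too high.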